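`C[S@:1]([CH2:8][CH3:4])=[O:2]`

Sulfur S1 in `[CH3:4][CH2:8][S@@:1](C)=[O:2]` carries three groups as drawn: a methyl group, the oxygen O2 through a double bond, and an ethyl group. The ethyl group is joined to sulfur through its methylene carbon C8, which bears two hydrogens; its terminal carbon C4 is a methyl end with three hydrogens, one of them named H4. Sulfur is the stereocentre of the reactant, and the drawing fixes its configuration. The reaction as drawn is `C[S@:1]([CH2:8][CH3:4])=[O:2]>>[CH2:4]=[CH2:8].C[S:1][OH:2]`. The step drawn here, read from left to right, is a sulfoxide syn elimination.

One molecule stands on the left of the arrow and two stand on the right. The atoms that take part are S1, O2, C8, C4 and H4. The methyl group on sulfur stays attached to S1 on both sides of the arrow, and the two hydrogens on C8 and the other two hydrogens on C4 stay where they are drawn. Two bonds break: C8-S1, which joins the ethyl group to sulfur, and H4-C4, a carbon-hydrogen bond of the methyl end. One bond forms: H4-O2, between the hydrogen of that methyl end and the oxygen on sulfur. In the reactant, H4 and O2 are unbonded, and the path through the bonded atoms from one to the other runs through C4, C8 and S1. C4-C8, the single bond of the ethyl group, rises to a double bond in the same step. The products are ethene, `C=C`, with its new carbon-carbon double bond and a methylene group at each end, and methanesulfenic acid, `CSO`, whose sulfur bears the methyl group and a singly bonded oxygen, and whose oxygen bears the new hydroxyl hydrogen.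

In this class one molecule passes through the saddle point; level, geometries and harmonic frequencies: B3LYP-D3(BJ)/def2-SVP; an ideal gas, 298.15 K, 1 atm; barriers count from the reactant at its lowest located minimum. Added here are the changes in zero-point energy and thermal enthalpy and the entropy term, which is minus the temperature times the change in entropy. In electronic energy 24.4 kcal/mol, in free energy 20.8 kcal/mol: this reaction's correction comes to -3.6 kcal/mol. Over 66 counted reactions of the class: a median of -4.0 kcal/mol, -4.8 kcal/mol to -3.1 kcal/mol for four in five; here it lies inside that range. For a further reaction of the class: its electronic barrier less 4.0 kcal/mol, margin 0.9 kcal/mol: enough in at least four of five counted reactions. Here: 20.4 kcal/mol with the median correction, 20.8 kcal/mol by the calculation: 0.4 kcal/mol apart, inside the margin. The def2-SVP basis is too small for the bonds of oxidised sulfur. With the geometries unchanged, a better level, ωB97M-V/def2-TZVP, gives this step an electronic barrier of 36.4 kcal/mol.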